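Take `C/[CH:4]=[O+:2]/[BH3-:9]>>C[CH2:4][O:2][BH2:9]`: the bond to be made is H9-C4, and the bond to be broken is B9-H9. As drawn, from left to right, this step is a hydride shift from boron to carbon in the Lewis adduct of a borane and a carbonyl compound.

The reactant, `[BH3-:9]/[O+:2]=[CH:4]/C`, is a single molecule, the borane held on the oxygen of acetaldehyde. Read along its chain it has a methyl group, then C4, then O2, then B9. C4 carries one hydrogen of its own and the methyl group, and it is joined to O2 by a double bond. O2 is drawn with a formal positive charge and B9 with a formal negative charge. B9 carries three hydrogens, and H9 is one of them. Both reacting ends, B9 and C4, are bonded to O2, so the hydrogen travels between two atoms that share one neighbour. No atom enters from outside and none leaves.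

The product, `[BH2:9][O:2][CH2:4]C`, is again a single molecule, with the same heavy atoms in the same sequence. C4 now carries two hydrogens, the former H9 and the one it already had, beside the same methyl group. C4-O2 drops to a single bond. B9 is left with two hydrogens, and it stays attached to O2. B9-O2 is drawn as a single bond on both sides, so the drawing says nothing on that bond. Both formal charges are gone in the product: O2 and B9 are drawn neutral.

The methyl group stands next to C4 and has no place among the bonds that change: its link to C4 stays as drawn. H9 is the one atom that changes partner: it starts on boron and finishes on carbon. The other two hydrogens on B9 stay where they are drawn. How far along the way from the left-hand structure to the right-hand one does the saddle point of this step lie, and where does that stand among steps of the same kind?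

How far a bond has come means the share that it has made of its change in Wiberg bond order between the path's two ends; energies are electronic, at B3LYP-D3(BJ)/def2-SVP, in the gas phase, counted from the minimum at the reactant end of the path. The barrier comes to 15.9 kcal/mol, the reaction energy to -37.4 kcal/mol. At the saddle point H9-C4 measures 2.06 Å (bond order 0.07) and B9-H9 measures 1.25 Å (bond order 0.87). 9%: so far, on the mean, the two forming and breaking bonds have come at the saddle point; over 85 steps of the class, computed alike, the median is 10%, and the middle eight tenths run from 4% to 14%: this step lies inside that span. These steps split at their median reaction energy, -37.5 kcal/mol: the more downhill half has its saddle points at a median of 12%, the other half at 10%: 2 points apart, the more downhill half the further along, but step by step the tie is weak (a correlation of -0.16 between reaction energy and progress; short of -0.50): in this class the two halves do not part clearly; this step is of the less downhill half. Its class beside two others computed alike, in the order of their median reaction energies; each gives that median and the median of how far the bonds have come at the saddle points: this step's class, 85 steps: -37.5 kcal/mol, 10%; a [2+2] cycloaddition of two ketenes to a 4-alkylidene beta-lactone (the diketene type), 245 steps: -30.7 kcal/mol, 33%; a retro-hetero-Diels-Alder loss of sulfur dioxide from a sultine to a diene, 63 steps: +7.4 kcal/mol, 56%. A next step of this step's class has 6 points to allow for around the class's median: eight of ten or more of its steps keep within that.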